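When people quote "the barrier" for the breakup of this four-membered ring, which number do they mean?

Start with the drawing of `O=[C:4]1[CH2:2][C@@H:3](c2cccc(C(F)(F)F)c2)[O:5]1`. Its central ring has four members. C4 is the carbonyl carbon, with its doubly bonded oxygen outside the ring. C2 is a methylene group. C3 bears one hydrogen and a benzene ring, and that benzene ring carries a trifluoromethyl group in the meta position. O5 bridges C3 and C4. In this step C2-C3 breaks and O5-C4 breaks. C2-C4 rises to a double bond, and C3-O5 rises to a double bond. The two fragments are `C=C=O` and `O=Cc1cccc(C(F)(F)F)c1`.

From these structures alone, one would expect a fragmentation that must cleave two ring bonds with limited assistance. The forecaster reasoned that positive charge should gather on C3 beside the aryl ring. It reasoned that the aryl ring should ease the climb, and that the trifluoromethyl group should partly undo that help. For the overall energy, the forecaster thought that the new carbon-oxygen double bond should pay back part of the cost, but that the other fragment should be a high-energy species. It expected the two fragments to lie above the ring in electronic energy.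

One convention governs what comes next: energies are given in electronic energy at ωB97M-V/def2-TZVP//B3LYP-D3(BJ)/def2-SVP in the gas phase, unless something else is named, and a barrier is counted from the reactant at its lowest located minimum. For the saddle point, the calculation finds a barrier in electronic energy above the reactant at its lowest located minimum at ωB97M-V/def2-TZVP//B3LYP-D3(BJ)/def2-SVP in the gas phase that comes to 53.9 kcal/mol. The blind forecast of 40.0 kcal/mol for the barrier in electronic energy above the reactant at its lowest located minimum at ωB97M-V/def2-TZVP//B3LYP-D3(BJ)/def2-SVP in the gas phase came out 13.9 kcal/mol too low. The complete fragmentation has a reaction energy of 28.4 kcal/mol in electronic energy between the separate, relaxed molecules of the two sides at ωB97M-V/def2-TZVP//B3LYP-D3(BJ)/def2-SVP in the gas phase. The blind forecast of 10.0 kcal/mol for the reaction energy in electronic energy between the separate, relaxed molecules of the two sides at ωB97M-V/def2-TZVP//B3LYP-D3(BJ)/def2-SVP in the gas phase came out 18.4 kcal/mol too low.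

Back to your question. One saddle point can be quoted through several numbers, and each is correct for what it counts. Zero-point energy comes in with a barrier in electronic energy with zero-point energy above the reactant at its lowest located minimum at ωB97M-V/def2-TZVP//B3LYP-D3(BJ)/def2-SVP in the gas phase that comes to 51.1 kcal/mol. Enthalpy then gives a barrier in enthalpy above the reactant at its lowest located minimum at ωB97M-V/def2-TZVP//B3LYP-D3(BJ)/def2-SVP in the gas phase that comes to 51.5 kcal/mol.

Here the computed value is a barrier in free energy (harmonic, 1 atm) above the reactant at its lowest located minimum at ωB97M-V/def2-TZVP//B3LYP-D3(BJ)/def2-SVP in the gas phase that comes to 50.9 kcal/mol. The free energy of activation is the gap between saddle point and reactant on that scale, the figure that enters the rate of the step. The low modes, handled separately, yield a barrier in free energy (low modes after Grimme, 1 atm) above the reactant at its lowest located minimum at ωB97M-V/def2-TZVP//B3LYP-D3(BJ)/def2-SVP in the gas phase that comes to 50.9 kcal/mol. A change of standard state brings a barrier in free energy (harmonic, 1 M) above the reactant at its lowest located minimum at ωB97M-V/def2-TZVP//B3LYP-D3(BJ)/def2-SVP in the gas phase that comes to 50.9 kcal/mol. With both changes in place, the figure is a barrier in free energy (low modes after Grimme, 1 M) above the reactant at its lowest located minimum at ωB97M-V/def2-TZVP//B3LYP-D3(BJ)/def2-SVP in the gas phase that comes to 50.9 kcal/mol.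

Now keep the geometries and change the method that scores them. With the saddle point and the minima on both sides kept as optimised at B3LYP-D3(BJ)/def2-SVP, the barrier in electronic energy above the reactant at its lowest located minimum in the gas phase comes to 46.7 kcal/mol at B3LYP-D3(BJ)/def2-SVP, 53.4 kcal/mol at M06-2X/6-311+G(d,p), 53.2 kcal/mol at PBE0-D3(BJ)/def2-SVP and 53.9 kcal/mol at ωB97M-V/def2-TZVP. Set against the level of the geometries, going from B3LYP-D3(BJ)/def2-SVP to M06-2X/6-311+G(d,p)//B3LYP-D3(BJ)/def2-SVP, in electronic energy in the gas phase, raises the barrier, counted from the reactant at its lowest located minimum, by 6.6 kcal/mol. In the same comparison, going from B3LYP-D3(BJ)/def2-SVP to PBE0-D3(BJ)/def2-SVP//B3LYP-D3(BJ)/def2-SVP, in electronic energy in the gas phase, raises the barrier, counted from the reactant at its lowest located minimum, by 6.4 kcal/mol.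

Last come the continuum models. Going from the gas phase to a conductor-like polarizable continuum model of acetonitrile at B3LYP-D3(BJ)/def2-SVP, in electronic energy, moves the barrier, counted from the reactant at its lowest located minimum, by 0.4 kcal/mol, which counts as about the same; going from the gas phase to the SMD (solvation model based on density) continuum model of acetonitrile at B3LYP-D3(BJ)/def2-SVP, in electronic energy, moves the barrier, counted from the reactant at its lowest located minimum, by 0.3 kcal/mol, which counts as about the same. Going from the gas phase to a conductor-like polarizable continuum model of toluene at B3LYP-D3(BJ)/def2-SVP, in electronic energy, moves the barrier, counted from the reactant at its lowest located minimum, by 0.1 kcal/mol, which counts as about the same; going from the gas phase to the SMD (solvation model based on density) continuum model of toluene at B3LYP-D3(BJ)/def2-SVP, in electronic energy, moves the barrier, counted from the reactant at its lowest located minimum, by 0.6 kcal/mol, which counts as about the same.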